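`C/[C:8](c1cccc(F)c1)=[S+:2]\[O-:4].FC(F)(F)[C:3]#[CH:6]>>C[C@:8]1(c2cccc(F)c2)[S:2][O:4][CH:6]=[C:3]1C(F)(F)F`

`C/[C:8](C1OCCO1)=[S+:2]\[O-:4].FC(F)(F)[C:3]#[CH:6]>>C[C@@:8]1(C2OCCO2)[S:2][O:4][CH:6]=[C:3]1C(F)(F)F`

Each of the two reactions drawn here, read from left to right, is a 1,3-dipolar cycloaddition of a sulfine (a thiocarbonyl oxide) to an alkyne.

The 3-fluorophenyl member and the 1,3-dioxolan-2-yl member share the same alkyne and the same reacting core of the sulfine. The alkyne is a terminal one: C3 carries a trifluoromethyl group, C6 carries a hydrogen, and a triple bond joins the two. In the sulfine, C8 is doubly bonded to S2 and S2 is bonded to O4, with a positive formal charge drawn on S2 and a negative one on O4; C8 also carries a methyl group. In each reaction two bonds form: C8-C3 and O4-C6. C8-S2 drops to a single bond, and C3-C6 drops from a triple to a double bond. No pair of atoms bonded in the reactants is parted in the product. The one group that is changed stands directly on C8, an atom that gains a bond. In the 3-fluorophenyl member it is a benzene ring bonded to C8 through one ring carbon, with a fluorine meta to that carbon. In the 1,3-dioxolan-2-yl member it is a saturated ring of three carbons and two oxygens, bonded to C8 through the carbon between the two oxygens. Each product is a neutral ring of five atoms, running C8, S2, O4, C6, C3. In it, C8 is a saturated carbon bearing the methyl group and the changed group, and the trifluoromethyl group stays on C3.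

No structure is optimised anew in the solvent model: the geometries are the gas-phase ones; the zero of both barriers is the separated molecules; gaps of 1.0 kcal/mol or less are left uncalled; every barrier below is an electronic energy at B3LYP-D3(BJ)/def2-SVP.

The barriers in the gas phase are 6.8 kcal/mol for the 3-fluorophenyl member and 8.7 kcal/mol for the 1,3-dioxolan-2-yl member: the two lie 1.9 kcal/mol apart, and the 3-fluorophenyl member has the lower barrier.

The 3-fluorophenyl member comes to a barrier of 10.1 kcal/mol in a conductor-like polarizable continuum model of acetonitrile, the 1,3-dioxolan-2-yl member to one of 12.2 kcal/mol: the 3-fluorophenyl member has the lower one, by 2.1 kcal/mol.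

The change from the gas phase to the conductor-like model of acetonitrile moves the 3-fluorophenyl member's barrier by +3.3 kcal/mol and the 1,3-dioxolan-2-yl member's by +3.5 kcal/mol: the gap (the 1,3-dioxolan-2-yl member's barrier less the 3-fluorophenyl member's) goes from +1.9 kcal/mol to +2.1 kcal/mol and so moves by 0.2 kcal/mol.

For the 562 pairs counted in this class, which 457 reactions make up, the same change of medium moves a barrier by 3.0 kcal/mol in the median and a pair's gap by 0.4 kcal/mol, sizes without sign; eight of ten gaps move by 1.0 kcal/mol or less; counted over the 276 pairs whose gap is called in the gas phase: the same order in the conductor-like model of acetonitrile in 221, the other order in 1, too close to call in 54; this pair is one of those counted.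

If a further pair of this class is in question, the gap in the gas phase carries over to the conductor-like model of acetonitrile as it is, within 1.0 kcal/mol in eight cases of ten; against a gap's 0.4 kcal/mol, a barrier's own median move is 3.0 kcal/mol: twice as much or more; these numbers leave aside how near the continuum model comes to the truth.

Worked on this pair: a move of 0.2 kcal/mol, within the 1.0 kcal/mol that eight of ten keep; the 3-fluorophenyl member has the lower barrier in the gas phase and in the conductor-like model of acetonitrile alike: the order holds.

How often such an estimate holds was counted on some computed cases of the class; for further cases it may hold less often.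

A basis as small as def2-SVP describes oxidised sulfur poorly. Outside that comparison, on the same geometries, the more reliable ωB97M-V/def2-TZVP gives gas-phase barriers of 17.5 kcal/mol for the 3-fluorophenyl member and 19.8 kcal/mol for the 1,3-dioxolan-2-yl member.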